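`CC(C)(C)[C@@H:8]([CH:4]=[CH2:7])[O:6][C:9](C)=[NH:2]`

C8 carries a tert-butyl group and O6. Next to C8 stands C4, and C4 and C7 form a terminal alkene. O6 links C8 to C9. C9 carries a methyl group and is double-bonded to N2, which bears one hydrogen. Here is the whole step: `CC(C)(C)[C@@H:8]([CH:4]=[CH2:7])[O:6][C:9](C)=[NH:2]>>CC(C)(C)/[CH:8]=[CH:4]/[CH2:7][NH:2][C:9](C)=[O:6]`.

I read the changes off the drawing. N2-C7 forms and O6-C8 breaks. C9-O6 rises to a double bond and N2-C9 drops to a single bond. C8-C4 rises to a double bond and C4-C7 drops to a single bond. At the transition state the reacting atoms form a ring of six atoms, a chair.

The step drawn here, read from left to right, is a [3,3]-sigmatropic rearrangement of an allylic imidate to an amide (the Overman type).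

The barrier comes first. The forecaster reasoned that the tert-butyl group should have a modest electronic effect on C8. The forecaster thought the methyl group on C9 would be a neutral spectator. It judged that no group on C9 would add activation. For the overall energy, the forecaster reasoned that the change from imidate to amide should be strongly downhill. It expected the move to an internal trans alkene to add further stabilisation.

Now I need a scale. Unless something else is named, an energy here is an electronic energy at ωB97M-V/def2-TZVP on geometries from B3LYP-D3(BJ)/def2-SVP in the gas phase and a barrier is counted from the reactant at its lowest located minimum.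

The calculation gives a 37.9 kcal/mol barrier above the reactant at its lowest located minimum, in electronic energy at ωB97M-V/def2-TZVP//B3LYP-D3(BJ)/def2-SVP in the gas phase. The blind forecast of 27.0 kcal/mol for the barrier in electronic energy above the reactant at its lowest located minimum at ωB97M-V/def2-TZVP//B3LYP-D3(BJ)/def2-SVP in the gas phase proved 10.9 kcal/mol too low.

Where does the count start? The reactant at its lowest located minimum is one starting point. The minimum at the reactant end of the path is another. From that second one I get a 33.1 kcal/mol barrier above the minimum at the reactant end of the path, in electronic energy at ωB97M-V/def2-TZVP//B3LYP-D3(BJ)/def2-SVP in the gas phase.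

Next I keep the geometries and change the level. With the saddle point and the minima on both sides kept as optimised at B3LYP-D3(BJ)/def2-SVP, the barrier in electronic energy above the reactant at its lowest located minimum in the gas phase comes to 32.9 kcal/mol at B3LYP-D3(BJ)/def2-SVP, 32.3 kcal/mol at B3LYP-D3(BJ)/6-31G(d), 31.6 kcal/mol at B3LYP-D3(BJ)/def2-TZVP, 34.9 kcal/mol at PBE0-D3(BJ)/def2-TZVP and 37.9 kcal/mol at ωB97M-V/def2-TZVP.

I take the comparisons with the geometry's own level one at a time. First, going from B3LYP-D3(BJ)/def2-SVP to B3LYP-D3(BJ)/6-31G(d)//B3LYP-D3(BJ)/def2-SVP, in electronic energy in the gas phase, moves the barrier, counted from the reactant at its lowest located minimum, by 0.6 kcal/mol: the two values count as about the same. Second, going from B3LYP-D3(BJ)/def2-SVP to B3LYP-D3(BJ)/def2-TZVP//B3LYP-D3(BJ)/def2-SVP, in electronic energy in the gas phase, lowers the barrier, counted from the reactant at its lowest located minimum, by 1.3 kcal/mol. Third, going from B3LYP-D3(BJ)/def2-SVP to PBE0-D3(BJ)/def2-TZVP//B3LYP-D3(BJ)/def2-SVP, in electronic energy in the gas phase, raises the barrier, counted from the reactant at its lowest located minimum, by 2.0 kcal/mol.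

Solvent comes last. For acetonitrile, going from the gas phase to a conductor-like polarizable continuum model of acetonitrile at B3LYP-D3(BJ)/def2-SVP, in electronic energy, lowers the barrier, counted from the reactant at its lowest located minimum, by 1.5 kcal/mol. Then going from the gas phase to the SMD (solvation model based on density) continuum model of acetonitrile at B3LYP-D3(BJ)/def2-SVP, in electronic energy, lowers the barrier, counted from the reactant at its lowest located minimum, by 1.5 kcal/mol. For toluene, going from the gas phase to a conductor-like polarizable continuum model of toluene at B3LYP-D3(BJ)/def2-SVP, in electronic energy, moves the barrier, counted from the reactant at its lowest located minimum, by 0.8 kcal/mol: the two values count as about the same. Then going from the gas phase to the SMD (solvation model based on density) continuum model of toluene at B3LYP-D3(BJ)/def2-SVP, in electronic energy, moves the barrier, counted from the reactant at its lowest located minimum, by 0.8 kcal/mol: the two values count as about the same.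

That leaves where the step leads. The step has a -17.6 kcal/mol reaction energy between the reactant and the product, each at its lowest located minimum, in electronic energy at ωB97M-V/def2-TZVP//B3LYP-D3(BJ)/def2-SVP in the gas phase. The blind forecast of -19.0 kcal/mol for the reaction energy in electronic energy between the reactant and the product, each at its lowest located minimum at ωB97M-V/def2-TZVP//B3LYP-D3(BJ)/def2-SVP in the gas phase proved 1.4 kcal/mol too low, which counts as a hit. The path has a -22.5 kcal/mol reaction energy between the minima at the two ends of the path, in electronic energy at ωB97M-V/def2-TZVP//B3LYP-D3(BJ)/def2-SVP in the gas phase. The path also has a -25.2 kcal/mol reaction energy between the minima at the two ends of the path, in electronic energy at B3LYP-D3(BJ)/def2-SVP in the gas phase.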